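`Cl[C:8]1=[CH:3][CH:2]=[CH:9]C1.CC/[CH:6]=[CH:5]/C=O`

Student: How high is the barrier of this cycloaddition, and how does the answer depend on the level at which it is evaluated?

Tutor: Let us begin with the bonds. C8-C5 forms and C9-C6 forms; these are the two new bonds between the two molecules. In the diene `Cl[C:8]1=[CH:3][CH:2]=[CH:9]C1` the bond C8-C3 drops to a single bond, and C2-C9 drops to a single bond as well, while C3-C2 between them rises to a double bond. In the enal `CC/[CH:6]=[CH:5]/C=O` the bond C5-C6 drops to a single bond. C8 carries the chlorine, C5 carries the aldehyde group and C6 the ethyl group. The product is the bicyclic aldehyde `CC[C@@H:6]1[C@@H:9]2C[C@@:8](Cl)([CH:3]=[CH:2]2)[C@H:5]1C=O`, in which the chlorine stands at a bridgehead.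

At the saddle point the reacting atoms C8, C3, C2, C9, C6 and C5 form a ring of six atoms, the approach is endo, and the enal is s-cis.

Now to the energies, where a convention has to be fixed. For everything below, the level is B3LYP-D3(BJ)/def2-SVP in the gas phase and the energies are given in electronic energy, unless something else is named; a barrier is counted from the separated molecules. The saddle point and the minima on both sides were optimised at that level alone. Every other level is a single point on those same structures.

What is open, then? What does each of the other levels do to the barrier, in which direction, and by how much? And does the energy of reaction differ from level to level too?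

The shifts come before the barriers themselves. I take the levels by name, beginning with the one nearest in name to the geometry's own. In the calculation, going from B3LYP-D3(BJ)/def2-SVP to B3LYP/6-31G(d)//B3LYP-D3(BJ)/def2-SVP, in electronic energy in the gas phase, raises the barrier, counted from the separated molecules, by 11.2 kcal/mol. For the next level, going from B3LYP-D3(BJ)/def2-SVP to PBE0-D3(BJ)/def2-TZVP//B3LYP-D3(BJ)/def2-SVP, in electronic energy in the gas phase, raises the barrier, counted from the separated molecules, by 1.5 kcal/mol. For the third, going from B3LYP-D3(BJ)/def2-SVP to ωB97M-V/def2-TZVP//B3LYP-D3(BJ)/def2-SVP, in electronic energy in the gas phase, raises the barrier, counted from the separated molecules, by 6.2 kcal/mol.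

With the shifts in hand, here are the barriers, in the same order. The starting value is a barrier of 8.7 kcal/mol in electronic energy above the separated molecules at B3LYP-D3(BJ)/def2-SVP in the gas phase. The first single point yields a barrier of 19.9 kcal/mol in electronic energy above the separated molecules at B3LYP/6-31G(d)//B3LYP-D3(BJ)/def2-SVP in the gas phase. Next stands a barrier of 10.3 kcal/mol in electronic energy above the separated molecules at PBE0-D3(BJ)/def2-TZVP//B3LYP-D3(BJ)/def2-SVP in the gas phase. The third single point yields a barrier of 15.0 kcal/mol in electronic energy above the separated molecules at ωB97M-V/def2-TZVP//B3LYP-D3(BJ)/def2-SVP in the gas phase. So whenever you quote a barrier for this step, quote its level with it.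

The reaction energies take the same order of levels. The optimised structures have a reaction energy of -24.8 kcal/mol in electronic energy between the separate, relaxed molecules of the two sides at B3LYP-D3(BJ)/def2-SVP in the gas phase. Then comes a reaction energy of -13.9 kcal/mol in electronic energy between the separate, relaxed molecules of the two sides at B3LYP/6-31G(d)//B3LYP-D3(BJ)/def2-SVP in the gas phase. After it stands a reaction energy of -27.6 kcal/mol in electronic energy between the separate, relaxed molecules of the two sides at PBE0-D3(BJ)/def2-TZVP//B3LYP-D3(BJ)/def2-SVP in the gas phase. The remaining value is a reaction energy of -28.0 kcal/mol in electronic energy between the separate, relaxed molecules of the two sides at ωB97M-V/def2-TZVP//B3LYP-D3(BJ)/def2-SVP in the gas phase.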